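`Clc1ccc([CH:1]=[N+:4]=[N-:5])cc1.C[C:9]#[C:7]CO`

C1 of the diazo compound `Clc1ccc([CH:1]=[N+:4]=[N-:5])cc1` carries one hydrogen and a chlorophenyl ring with the chlorine para to C1. It is joined by a double bond to N4, which bears a formal positive charge, and N4 is joined in turn to the terminal N5, which bears a formal negative charge. In the alkyne `C[C:9]#[C:7]CO` the triple bond links C9 and C7. C9 carries a methyl group and C7 carries a hydroxymethyl group, so the two ends of the triple bond differ in their substituents. The reaction as drawn runs `Clc1ccc([CH:1]=[N+:4]=[N-:5])cc1.C[C:9]#[C:7]CO>>C[C:9]1=[C:7](CO)[N:5]=[N:4][C@@H:1]1c1ccc(Cl)cc1`. As drawn, from left to right, this step is a 1,3-dipolar cycloaddition of a diazo compound to an alkyne.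

Two bonds form. C1-C9 joins the carbon with the chlorophenyl ring to the carbon with the methyl group, and N5-C7 joins the terminal nitrogen to the carbon with the hydroxymethyl group. C1-N4 drops to a single bond. C9-C7, triple in the alkyne, is drawn double in the cycle. The drawn product `C[C:9]1=[C:7](CO)[N:5]=[N:4][C@@H:1]1c1ccc(Cl)cc1` has a five-membered ring. Going round it, one meets C1, C9, C7, N5 and N4. C1 now holds four different neighbours, namely its hydrogen, the chlorophenyl ring, N4 and C9, and the drawing gives it one configuration. The formal charges on N4 and N5 are gone from the drawing of the product, while the methyl group stays on C9 and the hydroxymethyl group stays on C7.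

For the numbers that come next, unless something else is named, an energy here is an electronic energy at B3LYP-D3(BJ)/def2-SVP in the gas phase and a barrier is counted from the complex of the two partners. Likewise, charges are IAO charges and bond orders are Wiberg bond orders in the IAO basis. Along the path the bonds change in one stage. Where does the transition state lie? The transition state lies at 32% of the stretch of the path in which the bonds change. How far have the two forming bonds, C1-C9 and N5-C7, come there? The two forming bonds have made 27% of their change in bond order at the transition state, on average: by that measure (under 40% early, over 60% late) it is early; where it lies on the way, in per cent of the stretch, is another measure. What separates C1 from C9 and N5 from C7 at this point? The point at 32% of the stretch of the path in which the bonds change has an electronic energy at B3LYP-D3(BJ)/def2-SVP in the gas phase of 21.9 kcal/mol above the complex of the two partners, with 2.26 Å for C1-C9 (bond order 0.29), 2.28 Å for N5-C7 (0.27). How high is the barrier? The calculation gives a barrier of 21.9 kcal/mol above the complex of the two partners, in electronic energy at B3LYP-D3(BJ)/def2-SVP in the gas phase. Beside it stands a barrier of 23.3 kcal/mol above the complex of the two partners, in electronic energy at ωB97M-V/def2-TZVP//B3LYP-D3(BJ)/def2-SVP in the gas phase.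

Beyond the transition state, C1, C9, N5 and C7 are again the atoms to look at: the point at 73% of the stretch of the path in which the bonds change has an electronic energy at B3LYP-D3(BJ)/def2-SVP in the gas phase of 4.8 kcal/mol below the complex of the two partners, with 1.76 Å for C1-C9 (bond order 0.82), 1.87 Å for N5-C7 (0.75). From the point at 73% of that stretch the energy has 36.2 kcal/mol yet to fall to the minimum at the product end of the path. The step has a -41.0 kcal/mol reaction energy between the minima at the two ends of the path, in electronic energy at B3LYP-D3(BJ)/def2-SVP in the gas phase.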